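`F[C:5]([CH:3]=[CH2:7])=[CH2:4].N#C/[CH:1]=[CH:9]\C#N`

The ring of atoms in which the bonds change holds six carbons, C1, C7, C3, C5, C4 and C9, in the reaction `F[C:5]([CH:3]=[CH2:7])=[CH2:4].N#C/[CH:1]=[CH:9]\C#N>>N#C[C@H:1]1[CH2:7][CH:3]=[C:5](F)[CH2:4][C@H:9]1C#N`. As drawn, from left to right, this step is a Diels-Alder reaction. The left side holds two molecules. The diene `F[C:5]([CH:3]=[CH2:7])=[CH2:4]` carries a fluorine atom on C5, an inner carbon of its chain; C3 is the other inner carbon and bears one hydrogen, while C4 and C7 are its methylene ends. Its two double bonds are C5-C4 and C7-C3, joined through the single bond C3-C5. The second molecule, `N#C/[CH:1]=[CH:9]\C#N`, is an alkene with the double bond C1-C9; each of these two carbons bears one hydrogen and one cyano group, and the two cyano groups are cis as drawn. The right side holds one molecule, `N#C[C@H:1]1[CH2:7][CH:3]=[C:5](F)[CH2:4][C@H:9]1C#N`, a six-membered carbocycle with one ring double bond. Two bonds form: C7-C1 and C4-C9. The new bond C7-C1 joins a methylene end of the diene to a cyano-bearing carbon, and C4-C9 does the same at the other end. Each of C1-C9, C7-C3 and C5-C4 drops to a single bond. C3-C5 rises to a double bond, and the fluorine atom stands on that double bond in the product. C1 and C9 become neighbouring stereocentres, with their two cyano groups cis on the ring. The level is B3LYP-D3(BJ)/def2-SVP in the gas phase, for geometries and harmonic frequencies too; a reaction energy here is the product side's energy less the reactant side's, taken between the separate, relaxed molecules of the two sides; in this class two molecules become one. This step has an electronic reaction energy of -44.6 kcal/mol; with zero-point energy it stands at -39.3 kcal/mol: a correction of +5.3 kcal/mol. Zero-point energy is what vibrations hold even at absolute zero; one molecule made from two has more vibrations than the two had together. For the 22,029 computed steps of whatever class in which two molecules become one, the largest with 28 non-hydrogen atoms, the correction has a median of +4.5 kcal/mol, and four in five lie between +3.4 kcal/mol and +5.6 kcal/mol; so a step of no known class is estimated by its electronic reaction energy plus 4.5 kcal/mol, with 1.1 kcal/mol as the margin. That margin comes from the classes counted, most of them cycloadditions, and holds less often outside them. Set apart as this class, 4,083 counted steps show a median correction of +5.1 kcal/mol, with +3.6 kcal/mol to +5.6 kcal/mol for four in five; this step lies inside that range. With the class known, add 5.1 kcal/mol to a further step's electronic reaction energy to get the one with zero-point energy, with a margin of 1.5 kcal/mol (how far that range reaches from its median); neither margin says how accurate a reaction energy is at this level: each measures the spread of the correction. Here the rule by the count of molecules yields -40.1 kcal/mol and the calculation -39.3 kcal/mol: a gap of 0.8 kcal/mol, inside that rule's margin of 1.1 kcal/mol. The class's rule on this step: -44.6 kcal/mol plus 5.1 kcal/mol gives -39.5 kcal/mol, 0.2 kcal/mol from the computed -39.3 kcal/mol, inside the class's margin of 1.5 kcal/mol; of the two the class's rule lands nearer.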